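Which groups sit on or beside the reacting atoms? Trust only the drawing: `COC(=O)[C@H]1[C@H](C(F)(F)F)[C@H:1]2[N:5]=[N:3][C@@H:8]1[CH:9]=[N:6]2>>COC(=O)[C@H]1[C@H](C(F)(F)F)[CH:1]=[N:6][CH:9]=[CH:8]1.[N:3]#[N:5]`. C1 carries N5 and N6, and its carbon neighbour in the ring bears the trifluoromethyl group. C8 carries N3 and C9, and its carbon neighbour in the ring bears the ester group. N5 and N3 form a double-bonded bridge from C1 to C8, and a second bridge runs from C8 through C9 and N6 back to C1, with C9 and N6 joined by a double bond.

As drawn, from left to right, this step is a retro-Diels-Alder loss of dinitrogen from the bicyclic adduct of an azine and an alkene.

What must change can be read off as well: C8-N3 and N5-C1 break, N3-N5 rises to a triple bond, C1-N6 rises to a double bond, C8-C9 rises to a double bond, and N6-C9 drops to a single bond.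

What might one expect from these structures alone? The forecaster reasoned that the N6-C9 double bond should bring part of the product's conjugation into the transition state. That should lower the barrier. The forecaster argued that the lone pair on N6 would support C1 as N5-C1 stretched. C8 would have only weaker allylic-type overlap with N6-C9. So N5-C1 should run ahead of C8-N3. The forecaster judged that a step losing so stable a small molecule should have a central transition state. The forecaster assumed that the path would run in one stage.

Before any figure is trusted, its terms need fixing: energies are given in electronic energy at B3LYP-D3(BJ)/def2-SVP in the gas phase and a barrier is counted from the minimum at the reactant end of the path, unless something else is named. Bond orders are Wiberg bond orders in the IAO basis.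

What do C8-N3 and N5-C1 measure close to the reactant end? 1% of the way along the stretch of the path in which the bonds change, the electronic energy at B3LYP-D3(BJ)/def2-SVP in the gas phase lies 1.2 kcal/mol above the minimum at the reactant end of the path; C8-N3 measures 1.58 Å (bond order 0.87), N5-C1 measures 1.57 Å (0.87).

Where does the transition state lie? The transition state comes at 26% of the stretch of the path in which the bonds change.

How high is that saddle point? The calculation puts the climb at a 10.1 kcal/mol barrier above the minimum at the reactant end of the path, in electronic energy at ωB97M-V/def2-TZVP//B3LYP-D3(BJ)/def2-SVP in the gas phase. The path's own figure is a 7.0 kcal/mol barrier above the minimum at the reactant end of the path, in electronic energy at B3LYP-D3(BJ)/def2-SVP in the gas phase. The blind forecast of 27.0 kcal/mol for the barrier in electronic energy above the minimum at the reactant end of the path at B3LYP-D3(BJ)/def2-SVP in the gas phase lies 20.0 kcal/mol over the calculated value. The blind forecast that the transition state would be central does not hold: judged by how far the bond changes have come at the transition state, 38% on average (under 40% early, over 60% late), the transition state is early; the per cent of the stretch says where it lies on the way, which is another measure.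

Is one of the two breaking bonds in front at the saddle point? At the transition state, C8-N3 and N5-C1 are about equally far along.

And over the stretch, where does each bond reach its midpoint? C8-N3 is half changed at 32% of the stretch of the path in which the bonds change, and N5-C1 is half changed at 35% of that stretch. The blind forecast that N5-C1 would change before C8-N3 along the path stays open: the calculation does not settle it.

What remains of C8-N3 and N5-C1 beyond the saddle point? 75% of the way along the stretch of the path in which the bonds change, the electronic energy at B3LYP-D3(BJ)/def2-SVP in the gas phase lies 13.8 kcal/mol below the minimum at the reactant end of the path; C8-N3 measures 2.35 Å (bond order 0.10), N5-C1 measures 2.27 Å (0.11). The point at 75% of that stretch is not the path's end: its energy stands 20.5 kcal/mol above the minimum at the product end of the path. Over the whole step, the calculation finds a -34.3 kcal/mol reaction energy between the minima at the two ends of the path, in electronic energy at B3LYP-D3(BJ)/def2-SVP in the gas phase.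

Does anything interrupt the path between its two ends? The blind forecast that the path would run in one stage holds: the path runs in one stage.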